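The bonds to make and break come straight off the drawing `C[N+:3](=[CH2:5])[N-:8]C(=O)C(F)(F)F.CS(=O)(=O)/[CH:7]=[CH:2]/C>>CS(=O)(=O)[C@@H:7]1[CH2:5][N:3](C)[N:8](C(=O)C(F)(F)F)[C@H:2]1C`: C5-C7 forms and N8-C2 forms, while C5-N3 drops to a single bond and C7-C2 drops to a single bond. As drawn, from left to right, this step is a 1,3-dipolar cycloaddition of an azomethine imine to an alkene. N3 bears the formal plus charge and a methyl group, and N8 bears the formal minus charge and the trifluoroacetyl group. On the other partner, C7 carries the methylsulfonyl group and C2 a methyl group. The product is a five-membered ring with two nitrogens side by side. The transition state has the exo shape.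

How high is the barrier to that ring, what happens to the number when the kind of energy changes, and from where is it counted? The starting convention is this: the setting, unless another is named: electronic energy, ωB97M-V/def2-TZVP//B3LYP-D3(BJ)/def2-SVP, the gas phase; a barrier is measured from the separated molecules. For this saddle point the calculation gives a 7.3 kcal/mol barrier above the separated molecules, in electronic energy at ωB97M-V/def2-TZVP//B3LYP-D3(BJ)/def2-SVP in the gas phase.

Now go up the ladder of energies, one correction at a time. The next rung is an 8.8 kcal/mol barrier above the separated molecules, in electronic energy with zero-point energy at ωB97M-V/def2-TZVP//B3LYP-D3(BJ)/def2-SVP in the gas phase. Then comes an 8.2 kcal/mol barrier above the separated molecules, in enthalpy at ωB97M-V/def2-TZVP//B3LYP-D3(BJ)/def2-SVP in the gas phase. The free energy of activation is the gap in Gibbs free energy between the starting point and the saddle point, at a chosen temperature and standard state. On this rung the step carries a 23.3 kcal/mol barrier above the separated molecules, in free energy (harmonic, 1 atm) at ωB97M-V/def2-TZVP//B3LYP-D3(BJ)/def2-SVP in the gas phase. The low modes get their own handling in a 23.8 kcal/mol barrier above the separated molecules, in free energy (low modes after Grimme, 1 atm) at ωB97M-V/def2-TZVP//B3LYP-D3(BJ)/def2-SVP in the gas phase. A change of standard state brings a 21.4 kcal/mol barrier above the separated molecules, in free energy (harmonic, 1 M) at ωB97M-V/def2-TZVP//B3LYP-D3(BJ)/def2-SVP in the gas phase. With the low modes handled their own way, that same change brings a 21.9 kcal/mol barrier above the separated molecules, in free energy (low modes after Grimme, 1 M) at ωB97M-V/def2-TZVP//B3LYP-D3(BJ)/def2-SVP in the gas phase.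

The count can start from a second place too. The same saddle point then stands at a 19.5 kcal/mol barrier above the complex of the two partners, in electronic energy at ωB97M-V/def2-TZVP//B3LYP-D3(BJ)/def2-SVP in the gas phase. How far apart do the two zeros lie? Counted from the complex of the two partners the barrier in electronic energy at B3LYP-D3(BJ)/def2-SVP in the gas phase is 17.4 kcal/mol higher than counted from the separated molecules. One caution: in a basis of this size each partner borrows the other's basis functions once the two are close, which lowers the complex and the transition state by a few kcal/mol against the separated molecules (basis-set superposition).

Where does the step lead? The path has a -25.3 kcal/mol reaction energy between the minima at the two ends of the path, in electronic energy at B3LYP-D3(BJ)/def2-SVP in the gas phase. The step shows a -29.0 kcal/mol reaction energy between the minima at the two ends of the path, in electronic energy at ωB97M-V/def2-TZVP//B3LYP-D3(BJ)/def2-SVP in the gas phase.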